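Next to the metal sit the groups of this palladium aryl alkene complex: `[Pd:5]<-1([Br:1])([c:6]2cccc([C@@H](N3C=NCC3)c3ccc4c([nH]cn4)c3)c2)(<-[C:3]2N(C(=C(N2C)C)C)C)<-[CH2:2]=[CH:4]1C(OC)=O>>[Pd:5]1<-2(<-[c:6]3(cccc([cH]23)[C@H](c2cc3[nH]cnc3cc2)N2C=NCC2)[CH2:2][C@H:4]1C(OC)=O)([Br:1])<-[C:3]1N(C(=C(C)N1C)C)C`. An arrow shows a ligand atom that lends electrons to the metal, and neighbouring carbons with arrows are held side-on as one unit. At the start Pd5 carries a tetramethyl imidazolylidene carbene and bromide. Pd5 also holds the aryl ring through C6 and the alkene C2-C4, whose C4 bears a methyl ester. Further round the aryl ring, a methine carbon carries an imidazoline ring and a benzimidazole. The step is the shift of an aryl carbon from palladium to a bound alkene. In the drawing C6-C2 forms while Pd5-C2 breaks and Pd5-C6 loosens. The source of both energies and geometries is a neural network potential named OrbMol v2. On Pd5, C6 lies opposite Br1 at the start and C4 opposite C3 at the end, and no rearranged form was computed. The alkene starts near the plane of the other ligands, so no turn from an upright form is in the barrier. This is a single step of the cycle, from a complex taken as already formed. The ring that moved stays on Pd5 at the end, side-on through C6 and its neighbour.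

The forecaster had the drawing, the kind of step, the method and a note on the starting form, but no number. The forecaster read a neutral square plane in which the strongly donating carbene weakened the hold on the alkene, while the ester-bearing alkene was a good acceptor and already in place. It took the saddle point to be reached mainly by tilting the aryl ring towards C2, in a cyclic arrangement through Pd5, C6, C2 and C4. Attack at the unsubstituted end C2 placed the metal on C4 beside the ester, and the forecaster favoured this orientation for avoiding crowding at the forming bond and for giving a stabilised alkyl. The neutral bromide complex lacked cationic activation, which pointed to a moderate barrier, and the remote substituent on the aryl ring seemed to offer only minor dispersion contacts. The forecaster judged that trading a metal-aryl bond and an alkene pi bond for a carbon-carbon sigma bond and a metal-alkyl bond was clearly downhill, although it reasoned that the weak contact filling the vacant site of the product held back the net release. The forecaster placed the saddle point early to central, with Pd5-C6 stretching only modestly as the ipso carbon stayed bridged between the metal and C2.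

OrbMol v2 aims to copy ωB97M-V/def2-TZVPD; a small network trained at this level on similar steps corrected the electronic energies. Energies come first in this answer, then the distances. The measure is gas-phase electronic energy, from the starting form, unless said otherwise. The step passes over a 12.7 kcal/mol barrier in electronic energy. One starting conformer underlies the barrier. The forecast of 17.0 kcal/mol for the barrier in electronic energy proved 4.3 kcal/mol too high. The step costs 14.3 kcal/mol as the free energy of activation at 298 K and one atmosphere (low modes treated after Grimme). Thermal terms were taken from the potential without the correction. Counted from the start, the final form is 9.8 kcal/mol lower in electronic energy. The guess for end minus start in electronic energy, -13.0 kcal/mol, lay 3.2 kcal/mol too low. The final form faces an activation barrier of 22.5 kcal/mol in electronic energy for the way back. In free energy at 298 K, the end minus the start is -8.7 kcal/mol.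

C6-C2 is 2.70 Å before the step, 1.96 Å in the transition state and 1.52 Å after the step. On C6-C2 in the transition structure the forecaster said 2.03 Å, which is 0.07 Å too long. Pd5-C6 is 2.02 Å before the step and 2.11 Å at the saddle. For Pd5-C6 at the saddle point the guess stood at 2.08 Å, 0.03 Å too short. Pd5-C2 is 2.30 Å at the saddle, against 2.29 Å before the step and 2.73 Å after the step. C4-C2 comes to 1.43 Å in the transition state, against 1.36 Å before the step and 1.53 Å after the step. Pd5-C4 moves from 2.11 Å in the transition state to 2.08 Å after the step. Pd5-C3 passes from 1.99 Å before the step to 2.04 Å in the transition structure and to 2.08 Å after the step. The angle C6-Pd5-C4 is 110° before the step and 90° at the transition state.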